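`COC(=O)CC[CH2:2][c:3]1[n:6][o:5][c:8](=O)[o:4]1`

Start with the ring at the end of the chain. C3 is a ring carbon with three neighbours: the methylene carbon C2 outside the ring, and N6 and O4 inside it. N6 is joined to O5, O4 is joined to C8, and O5 and C8 are bonded to each other, which closes the ring. C8 also carries a carbonyl oxygen outside the ring. Two carbons, one nitrogen and two oxygens make up this ring, five atoms in all. The chain on C2 holds two further methylene groups and a methyl ester group, and none of the ester's atoms bears a label.

The reaction as drawn is `COC(=O)CC[CH2:2][c:3]1[n:6][o:5][c:8](=O)[o:4]1>>COC(=O)CC[CH2:2][N:6]=[C:3]=[O:4].O=[C:8]=[O:5]`.

Now read the two sides against each other. What happens to the chain? On the right C2 sits on N6, so C2-N6 forms and C2-C3 breaks: the alkyl chain shifts from carbon to nitrogen. What leaves? O5 and C8, with the carbonyl oxygen of C8, go off as carbon dioxide, so N6-O5 breaks and C8-O4 breaks. O5-C8 rises to a double bond in that small molecule. What stays? C3, N6 and O4 remain joined and become the isocyanate group, where C3 has a double bond to N6 and a double bond to O4. That makes one bond formed and three broken, all in one step with one saddle point between the ring and the two products. The ester and the two further methylene groups keep their bonds as drawn, and neither side carries a formal charge. What is left to ask is how high this saddle point lies.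

Energies are electronic, at B3LYP-D3(BJ)/def2-SVP; the barrier is counted from the minimum at the reactant end of the path; each number in a solvent rests on single points at the gas-phase geometries and is set against the gas phase; 0.5 kcal/mol or less counts as about the same.

For the passage from the ring to the isocyanate and carbon dioxide, the calculation gives a barrier of 40.2 kcal/mol in the gas phase.

The conductor-like model raises the barrier by 0.2 kcal/mol in acetonitrile and raises it by 0.1 kcal/mol in toluene: both count as about the same as in the gas phase.

SMD raises the barrier by 0.7 kcal/mol in acetonitrile and raises it by 0.5 kcal/mol in toluene: the second counts as about the same as in the gas phase.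

For each solvent the two continuum models, the conductor-like one and SMD, give barriers within 0.5 kcal/mol of each other.

Charges are IAO charges.

The labelled atoms are C2 and the ring atoms C3, N6, O5, C8 and O4; at them C2-N6 forms, C2-C3, N6-O5 and C8-O4 break, and C3-N6, C3-O4 and O5-C8 gain double-bond character.

The labelled atoms bear 0.36 e more charge, whatever its sign, at the transition state than at the reactant end of the path.

Take 100 steps computed alike whose labelled atoms bear over 0.10 e more charge, signs aside, at the transition state: acetonitrile in the conductor-like model lowers the barrier in 64 of them, leaves it about the same in 20 and raises it in 16; this step is among the 20 with about the same barrier; in SMD acetonitrile raises this step's barrier.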